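Student: When somebody quotes "the barrier" of this cycloaddition, which number do they mean?

Tutor: Start with the structures. The diene `Cl[C:4]([CH:6]=[CH2:7])=[CH2:2]` carries a chlorine on C4, an inner carbon, while its ends C2 and C7 are plain methylene groups. The partner `O=C1N(C2CC2)C(=O)[CH:8]=[CH:9]1` is a five-membered imide ring. Its reacting carbons C8 and C9 each sit next to a carbonyl group, and the nitrogen bears a cyclopropyl group. C7-C9 forms and C2-C8 forms. C6-C4 rises to a double bond. C7-C6, C4-C2 and C9-C8 each drop to a single bond. The product is `O=C1N(C2CC2)C(=O)[C@H:8]2[CH2:2][C:4](Cl)=[CH:6][CH2:7][C@@H:9]12`. At the endo transition state the reacting atoms make a ring of six.

The forecaster reasoned that the two carbonyl groups make the imide double bond an eager partner. It thought that the chlorine, placed away from the diene ends, would not get in the way of the approach, and the cyclopropyl group was thought to be a spectator. It expected a small cost for bringing the diene into the shape needed for ring closure. For the reaction energy the forecaster argued that two pi bonds are traded for two sigma bonds, which should release a good deal of energy.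

Now a convention is needed: barriers are counted from the separated molecules; unless something else is named they are given in electronic energy, in the gas phase, at ωB97M-V/def2-TZVP//B3LYP-D3(BJ)/def2-SVP. For the saddle point the calculation finds a barrier of 11.9 kcal/mol in electronic energy above the separated molecules at ωB97M-V/def2-TZVP//B3LYP-D3(BJ)/def2-SVP in the gas phase. On the height of that climb, the blind forecast of 15.0 kcal/mol for the barrier in electronic energy above the separated molecules at ωB97M-V/def2-TZVP//B3LYP-D3(BJ)/def2-SVP in the gas phase came out 3.1 kcal/mol too high. The two sides of the equation are separated by a reaction energy of -51.6 kcal/mol in electronic energy between the separate, relaxed molecules of the two sides at ωB97M-V/def2-TZVP//B3LYP-D3(BJ)/def2-SVP in the gas phase. The blind forecast of -40.0 kcal/mol for the reaction energy in electronic energy between the separate, relaxed molecules of the two sides at ωB97M-V/def2-TZVP//B3LYP-D3(BJ)/def2-SVP in the gas phase came out 11.6 kcal/mol too high.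

The same saddle point has other barriers once the kind of energy changes. With the vibrational ground level included, going from electronic energy to electronic energy with zero-point energy at B3LYP-D3(BJ)/def2-SVP in the gas phase raises the barrier, counted from the separated molecules, by 1.6 kcal/mol. The enthalpy of activation is the difference in heat content between the transition state and the starting point, thermal energy included. For that step, going from electronic energy to enthalpy at B3LYP-D3(BJ)/def2-SVP in the gas phase moves the barrier, counted from the separated molecules, by 0.9 kcal/mol, which counts as about the same. The free energy is another matter: going from electronic energy to free energy (harmonic, 1 atm) at B3LYP-D3(BJ)/def2-SVP in the gas phase raises the barrier, counted from the separated molecules, by 15.3 kcal/mol. With the low modes treated after Grimme one obtains a barrier of 27.8 kcal/mol in free energy (low modes after Grimme, 1 atm) above the separated molecules at ωB97M-V/def2-TZVP//B3LYP-D3(BJ)/def2-SVP in the gas phase. A change of standard state leads to a barrier of 25.9 kcal/mol in free energy (low modes after Grimme, 1 M) above the separated molecules at ωB97M-V/def2-TZVP//B3LYP-D3(BJ)/def2-SVP in the gas phase.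

Then comes the starting point of the count. The two partners can form a complex, and from there the computed climb is a barrier of 15.4 kcal/mol in electronic energy above the complex of the two partners at ωB97M-V/def2-TZVP//B3LYP-D3(BJ)/def2-SVP in the gas phase. In free energy the same zero yields a barrier of 18.1 kcal/mol in free energy (low modes after Grimme, 1 atm) above the complex of the two partners at ωB97M-V/def2-TZVP//B3LYP-D3(BJ)/def2-SVP in the gas phase. At the level of the geometries, counted from the complex of the two partners the barrier in electronic energy at B3LYP-D3(BJ)/def2-SVP in the gas phase is 5.8 kcal/mol higher than counted from the separated molecules. Keep basis-set superposition in mind: with a double-zeta basis, partners that sit close use each other's basis functions, so the complex and the saddle point both come out a few kcal/mol too low relative to the separated molecules.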